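Take the bonds that have to be made and broken in this reaction: `C[CH:9]=[C:3]=O.COC(C[CH:8]=[O:1])OC>>COC(C[C@@H:8]1[C@H:9](C)[C:3](=O)[O:1]1)OC`. As drawn, from left to right, this step is a [2+2] cycloaddition of a ketene with a carbonyl compound to a beta-lactone.

Which bonds are they? Two bonds form, C9-C8 and C3-O1. No bond breaks outright. C9-C3 drops to a single bond, and C8-O1 drops to a single bond, so each of these pairs of atoms stays joined.

What are you looking at on the left? One partner is the ketene `C[CH:9]=[C:3]=O`. Its C3 is the central carbon, double-bonded to C9 on one side and to an unlabelled oxygen on the other. C9 is the end carbon, and it carries one methyl group and one hydrogen. The other partner is the carbonyl compound `COC(C[CH:8]=[O:1])OC`, an aldehyde. Its C8 is the carbonyl carbon, double-bonded to O1, and it carries one hydrogen and a methylene group. That methylene group is attached to an acetal carbon with two methoxy groups and one hydrogen, and this carbon stands outside the bonds that change.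

And what is new on the right? In `COC(C[C@@H:8]1[C@H:9](C)[C:3](=O)[O:1]1)OC` you find a four-membered ring made of C8, C9, C3 and O1. C3 now bears O1 and keeps its unlabelled oxygen as the ring's carbonyl group. C9 bears the methyl group, and C8 bears the methylene group with the acetal carbon on it. Both C8 and C9 are drawn as stereocentres, each with its hydrogen.

Gas phase, electronic energies, barriers from the separated molecules; the geometries come from B3LYP-D3(BJ)/def2-SVP. At B3LYP-D3(BJ)/def2-SVP this step's barrier is 23.5 kcal/mol, at ωB97M-V/def2-TZVP 27.8 kcal/mol: a move by +4.3 kcal/mol. That move has a median of +4.8 kcal/mol in its class (357 steps computed alike) and runs from +3.5 kcal/mol to +6.6 kcal/mol in eight of ten: this step lies inside that span. What to allow for on a next step of this class computed alike: 1.8 kcal/mol around the barrier at B3LYP-D3(BJ)/def2-SVP with the class's median added, as in eight of ten or more of these steps. Held against this step: the sum, 28.3 kcal/mol, lies 0.5 kcal/mol from the barrier at ωB97M-V/def2-TZVP, 27.8 kcal/mol: inside the allowance.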